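Which bonds have to be made, and which broken, on the way across `CC/[N:4]=[C:5](\C)[CH-:2][N+:9]#[C:1]c1cccc(C#N)c1>>CC[n:4]1[c:5](C)[cH:2][n:9][c:1]1-c1cccc(C#N)c1`?

As drawn, from left to right, this step is a ring closure of a C-imidoyl nitrile ylide to an imidazole.

C1-N4 is the new bond on the product side. No bond between two atoms is gone altogether: each pair of atoms bonded in the reactant is still bonded in the product.

What is the reactant? It is an open chain. C1 is triple-bonded to N9, N9 is bonded to C2, C2 is bonded to C5, and C5 is double-bonded to N4. N9 carries a formal positive charge and C2 a formal negative charge, and the molecule as a whole is neutral.

What is the product? C1-N4 closes the chain to a five-membered ring, an imidazole with no formal charges.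

What becomes of the multiple bonds? Drawn with localised bonds, the ring shows C5-N4 as a single bond, where the reactant has a double bond, and C2-C5 as a double bond, where the reactant has a single bond. C1-N9 is a triple bond in the reactant and a double bond in that drawing.

What sits at the reacting atoms? N4 bears an ethyl group, and in the product its neighbours are that group, C5 and C1. C1 bears a phenyl ring with a cyano group in the meta position, and in the product its neighbours are that ring, N4 and N9. C5 bears a methyl group, C2 bears one hydrogen, and N9 has no substituent.

The geometries come from B3LYP-D3(BJ)/def2-SVP and stay the same at both levels; the energies are electronic, in the gas phase; a reaction energy is the difference between the reactant and the product, each at its lowest located minimum. At M06-2X/def2-TZVP this step's reaction energy is -66.2 kcal/mol; at ωB97M-V/def2-TZVP it is -67.5 kcal/mol: a shift of -1.3 kcal/mol. For this class (77 counted steps), shifts run from -2.6 kcal/mol to -1.3 kcal/mol in eight cases of ten, with a median of -1.7 kcal/mol; this step is not among those counted; it lies at the upper end of that span. As to a further step of the class, take 1.7 kcal/mol off its reaction energy at M06-2X/def2-TZVP to estimate the one at ωB97M-V/def2-TZVP, usually to within 0.9 kcal/mol (how far that span reaches from its median); that margin is on the change of level alone; a margin of more than half the median (0.9 kcal/mol on 1.7 kcal/mol) leaves the sign of the shift settled in eight cases of ten and its size open between -2.6 kcal/mol and -1.3 kcal/mol: what carries over is which way, not how far. This step by the rule: -66.2 kcal/mol less 1.7 kcal/mol comes to -67.9 kcal/mol, where ωB97M-V/def2-TZVP gives -67.5 kcal/mol; the two values lie 0.4 kcal/mol apart, inside the margin; taken over unchanged, the value at M06-2X/def2-TZVP would lie 1.3 kcal/mol from the one at ωB97M-V/def2-TZVP.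

How often such an estimate holds was counted on some computed cases of the class; for further cases it may hold less often.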